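Start with the groups you can read off this drawing: `CCC[C:1]1=[C:2](C)[N:6](C)[C:7](=[O:9])[C:8]1=O>>CCC[C:1](/[C:2](C)=[N:6]/C)=[C:8]=O.[C-:7]#[O+:9]`. On the left, C1 carries a propyl group, C2 and N6 each carry a methyl group, and C7 and C8 are both carbonyl carbons, with O9 on C7. As drawn, from left to right, this step is a loss of carbon monoxide from a pyrrole-2,3-dione to an imidoylketene. What is the molecule on the left? It is a five-membered ring of four carbons and one nitrogen. Its C1-C2 bond is drawn double, and C8 stands next to C1. What stands on the right? You have two molecules. One is `CCC[C:1](=[C:8]=O)/[C:2](C)=[N:6]/C`, an open chain in which C8 is double-bonded to C1 and to its oxygen. The other is `[C-:7]#[O+:9]`, carbon monoxide, made up of C7 and O9. Which bonds are gone? N6-C7 breaks and C7-C8 breaks, and the ring opens. Which bonds are new? You will find no pair of atoms joined on the right that is apart on the left. N6-C2 rises to a double bond, C1-C2 drops to a single bond, and C8-C1 rises to a double bond. C7-O9, drawn double on the left, is drawn triple on the right, with a formal negative charge on C7 and a formal positive charge on O9. One set of geometries, optimised at B3LYP-D3(BJ)/def2-SVP, serves both levels; the energies are electronic, in the gas phase; reaction energies are differences between the separate, relaxed molecules of the two sides. At B3LYP-D3(BJ)/def2-SVP this step's reaction energy is 43.6 kcal/mol; at ωB97M-V/def2-TZVP it is 33.5 kcal/mol: a shift of -10.1 kcal/mol. For this class (226 counted steps), the shift has a median of -10.5 kcal/mol, eight of ten from -11.2 kcal/mol to -9.6 kcal/mol; this step, one of those counted, lies inside that span. On a further step of the class, take 10.5 kcal/mol off its reaction energy at B3LYP-D3(BJ)/def2-SVP to estimate the one at ωB97M-V/def2-TZVP, with a margin of 0.9 kcal/mol (how far that span reaches from its median); what the margin covers is the shift's spread among the counted steps, not the error of either level. On this step: 43.6 kcal/mol less 10.5 kcal/mol gives 33.1 kcal/mol; the calculation at ωB97M-V/def2-TZVP has 33.5 kcal/mol, 0.4 kcal/mol away, inside the margin.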